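Notes to self on the fragmentation `C=[C:2]([CH:6]=O)[CH:8](C)[O:4]N>>C=[C:2]=[CH:8]C.N[O:4][CH:6]=O`.

Start with what sits where in `C=[C:2]([CH:6]=O)[CH:8](C)[O:4]N`. C2 is the inner carbon of a terminal alkene, and it carries two further groups: the formyl carbon C6 and the carbon C8. C8 bears a methyl group, a hydrogen and the oxygen O4, and O4 in turn holds an amino group. So O4 and C6 are both one atom away from the C8-C2 bond, one at each end of it.

Now the bookkeeping. The products are the allene `C=[C:2]=[CH:8]C` and the formate ester `N[O:4][CH:6]=O`. To get there, C6-O4 forms, C2-C6 breaks and C8-O4 breaks. C8-C2 rises to a double bond, which sets a second double bond on C2 next to the methylene one. The formyl group and the aminooxy group leave joined to each other. At the saddle point the reacting atoms C2, C6, O4 and C8 form a ring of four atoms.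

The saddle point and the minima on both sides of it were optimised at B3LYP-D3(BJ)/def2-SVP in the gas phase; every other level here is a single point on those geometries.

Questions to keep open while reading on. How high is the barrier for a step with one bond forming and two breaking through this ring? What does each of the other levels give for the same saddle point? Where do the products lie relative to the reactant?

Convention before any energy: barriers are counted from the minimum at the reactant end of the path; unless something else is named they are given in electronic energy, in the gas phase, at B3LYP-D3(BJ)/def2-SVP.

Barriers come next, and on the geometries optimised at B3LYP-D3(BJ)/def2-SVP, the saddle point's and those of the minima on both sides, the barrier in electronic energy above the minimum at the reactant end of the path in the gas phase comes to 62.6 kcal/mol at B3LYP-D3(BJ)/def2-SVP, 62.5 kcal/mol at B3LYP/def2-SVP, 70.4 kcal/mol at M06-2X/def2-TZVP and 68.8 kcal/mol at ωB97M-V/def2-TZVP.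

Reaction energies, in the same order of levels. The geometry's own level yields a reaction energy in electronic energy between the minima at the two ends of the path at B3LYP-D3(BJ)/def2-SVP in the gas phase that comes to 19.9 kcal/mol. With the dispersion term left out, the computed value is a reaction energy in electronic energy between the minima at the two ends of the path at B3LYP/def2-SVP//B3LYP-D3(BJ)/def2-SVP in the gas phase that comes to 18.8 kcal/mol. Next comes a reaction energy in electronic energy between the minima at the two ends of the path at M06-2X/def2-TZVP//B3LYP-D3(BJ)/def2-SVP in the gas phase that comes to 19.3 kcal/mol. The fourth level has a reaction energy in electronic energy between the minima at the two ends of the path at ωB97M-V/def2-TZVP//B3LYP-D3(BJ)/def2-SVP in the gas phase that comes to 20.0 kcal/mol.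

Finally the shifts of the barrier against the geometry's own level, one level at a time. In electronic energy in the gas phase, the change from B3LYP-D3(BJ)/def2-SVP to B3LYP/def2-SVP//B3LYP-D3(BJ)/def2-SVP moves the barrier, counted from the minimum at the reactant end of the path, by 0.1 kcal/mol, which counts as about the same. In electronic energy in the gas phase, the change from B3LYP-D3(BJ)/def2-SVP to M06-2X/def2-TZVP//B3LYP-D3(BJ)/def2-SVP raises the barrier, counted from the minimum at the reactant end of the path, by 7.8 kcal/mol. In electronic energy in the gas phase, the change from B3LYP-D3(BJ)/def2-SVP to ωB97M-V/def2-TZVP//B3LYP-D3(BJ)/def2-SVP raises the barrier, counted from the minimum at the reactant end of the path, by 6.2 kcal/mol.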